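In `CCC[N:3]([C:4](C)=[O:8])[Si:9](C)(C)C>>CCC/[N:3]=[C:4](\C)[O:8][Si:9](C)(C)C`, the bond to make is Si9-O8 and the bond to break is Si9-N3. As drawn, from left to right, this step is a 1,3-shift of a silyl group from nitrogen to oxygen. The left side is a silylated amide, the acetamide of propylamine with a trimethylsilyl group in place of the hydrogen on nitrogen. N3 carries three partners: the propyl chain, the acetyl carbon C4 and the silicon Si9. C4 bears a methyl group and is double-bonded to O8, the carbonyl oxygen, which has C4 as its one neighbour. Si9 carries three methyl groups besides N3. The right side is a silyl imidate, an isomer of the amide. Here Si9 is bonded to O8, which now has two neighbours, C4 and Si9. N3-C4 rises to a double bond and C4-O8 drops to a single bond. N3 has two neighbours on this side, the propyl chain and C4, and it is now an imine nitrogen. The carbonyl of the amide is gone, and in its place stands a carbon-nitrogen double bond with a silyloxy group and a methyl group on its carbon. Neither molecule carries a formal charge. The comparison is of electronic energies in the gas phase; a reaction energy is the difference between the reactant and the product, each at its lowest located minimum; both levels are run on one set of geometries, from B3LYP-D3(BJ)/def2-SVP. From B3LYP-D3(BJ)/def2-SVP to B3LYP-D3(BJ)/def2-TZVP this step's reaction energy goes from 4.5 kcal/mol to 2.9 kcal/mol; the shift is -1.6 kcal/mol. Among the 198 steps counted for this class, the median shift is -1.7 kcal/mol and eight of ten fall between -2.3 kcal/mol and -1.5 kcal/mol; this step is among those counted and lies inside that span. With a further step of this class in hand, take 1.7 kcal/mol off its reaction energy at B3LYP-D3(BJ)/def2-SVP to estimate the one at B3LYP-D3(BJ)/def2-TZVP, with a margin of 0.6 kcal/mol (how far the span above reaches from its median); it is the shift's spread that the margin measures: how near either level comes to the true value is another matter. On this step: 4.5 kcal/mol less 1.7 kcal/mol gives 2.8 kcal/mol; at B3LYP-D3(BJ)/def2-TZVP the calculation gives 2.9 kcal/mol; 0.1 kcal/mol apart, inside the margin.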